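Question: for the fragmentation `C[CH2:5][C:9](C)(C)[CH2:7][O:2]N>>C[C:9](C)=[CH2:7].C[CH2:5][O:2]N`, what would a forecaster who sees the structures alone say about the barrier, the changing bonds and the transition state, and what does the calculation give?

The forecaster could see the drawn reactant `C[CH2:5][C:9](C)(C)[CH2:7][O:2]N`, the two products `[CH2:7]=[C:9](C)C` and `C[CH2:5][O:2]N`, the list of bonds that change, and the level and medium of the calculation. It could see no number of the calculation. The drawn structures say this much. C9 is a carbon with four carbon neighbours: two methyl groups, the ethyl carbon C5 and the methylene carbon C7. C7 is bonded to O2, and O2 bears the amino group. Between reactant and products C5-O2 forms, C9-C5 breaks and C7-O2 breaks, and C9-C7 rises to a double bond. The four reacting atoms C5, C9, C7 and O2 make up a ring of four atoms at the transition state.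

The forecaster reasoned that a saturated carbon with no lone pair and no pi system would have to shift from carbon to oxygen through a four-membered ring of partial bonds. It reasoned that neither the aminooxy group nor the methyl groups could stabilise that arrangement by conjugation. The forecaster thought that oxygen would be a good partner for the migrating carbon and that the methyl groups would favour the emerging alkene, and it expected these two points to take something off the barrier. It therefore expected a very high barrier all the same. For the geometry, the forecaster expected the breaking bond from C9 to C5 to be stretched well beyond its normal length. It expected the forming bond from C5 to O2 to be long still. The forecaster argued that the bond broken and the bond made would be alike in strength and that the alkene would not yet be formed, so it expected a transition state of central position.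

Now the calculation, geometry first. The saddle point shows lengths of 2.12 Å for C5-O2 and 2.51 Å for C9-C5 and 1.84 Å for C7-O2 at the transition state. For what follows, charges are IAO charges and bond orders are Wiberg bond orders in the IAO basis, at B3LYP-D3(BJ)/def2-SVP on the data set's geometries. On how far the bonds to C5 have changed: C5-O2 stands at 40% of its change in bond order at the transition state, and C9-C5 stands at 61% of its change in bond order. For the third bond, C7-O2 stands at 49% of its change in bond order. The calculation gives the future alkene bond a bond order of 1.40 for C9-C7. Over the ring as a whole, on average the three forming and breaking bonds stand at 50% of their change in bond order, and the calculation gives a synchronicity of 0.89 at the transition state.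

For the energies, energies are given in electronic energy at B3LYP-D3/TZVP in the gas phase, unless something else is named, and a barrier is counted from the reactant as the data set optimised it on its own. Bond orders and charges are ours, at B3LYP-D3(BJ)/def2-SVP on the geometries of the RGD1 data set; the energies are that set's own, at B3LYP-D3/TZVP; the set assigned the saddle point to this reaction with a trained classifier, and it reports no path followed from it at a DFT level. The calculation gives a barrier in electronic energy at B3LYP-D3/TZVP in the gas phase (above the reactant as the data set optimised it on its own) that comes to 88.2 kcal/mol. For the balance of the two sides it gives a reaction energy of 18.6 kcal/mol in electronic energy at B3LYP-D3/TZVP in the gas phase (between the molecules of the two sides, each as the data set optimised it on its own). The back reaction has a reverse barrier in electronic energy at B3LYP-D3/TZVP in the gas phase (above the separate products, each as the data set optimised it on its own) that comes to 69.6 kcal/mol.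

The verdicts come item by item. On the forming bond: the blind forecast of 2.05 Å for C5-O2 at the transition state is 0.07 Å shorter than the calculated value and counts as a hit. On the breaking carbon-carbon bond: the forecast of 2.18 Å for C9-C5 is 0.33 Å shorter than the calculated value. On the position of the saddle point: the blind forecast that the transition state would be central holds: this is a central transition state. On the height of the barrier: the blind forecast of 68.0 kcal/mol for the barrier in electronic energy at B3LYP-D3/TZVP in the gas phase (above the reactant as the data set optimised it on its own) lies 20.2 kcal/mol under the calculated value.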